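Notes to self on a ring-opening rearrangement, forecast first and calculation second. The forecaster could see the two drawn structures, `O=[C:7]1C2(O)C[O:6][CH:3](C2)[CH2:4]1` and `O=[C:7]1C(O)(C[CH:3]=[CH2:4])C[O:6]1`, the bonds that change, the level and the medium. It could see no energy, no length and no bond order from the calculation.

What the drawings say: the starting material is a bicyclic ketone in which O6 bridges to C3, and C4 links C3 to the carbonyl carbon C7. In the product O6 sits on C7 inside a four-membered lactone ring, and C3 and C4 hang outside it as the end of an allyl chain. So C7-O6 forms, C4-C7 breaks, C3-O6 breaks, and C3-C4 rises to a double bond. The reacting atoms C3, C4, C7 and O6 make up a ring of four atoms at the transition state.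

Now the forecast. The forecaster pictured one cyclic shift of electrons over these four atoms. The forecaster reasoned that the reverse reaction would be a thermally disfavoured four-centre addition, so it expected a high price for the forward step too. It thought that opening the bicyclic frame would give some relief, and that the ring of the product should take it back. On energy balance it expected something close to even, so the saddle point should sit in the middle of the path. For geometry, the forecaster argued that the breaking carbon-carbon bond would have to stretch a great deal before the new double bond could develop. The forecaster pictured the new carbon-oxygen bond as only partly made, with O6 still approaching C7.

On to the computed geometry. C7 and O6 come first: the optimised saddle point has C7-O6 measuring 1.68 Å at the transition state, and the forecast of 1.95 Å for C7-O6 is 0.27 Å longer than the calculated value. For the carbon-carbon bond the starting value is C4-C7 measuring 1.53 Å at the reactant end of the path. The saddle point itself shows C4-C7 measuring 1.75 Å at the transition state; the forecast of 2.15 Å for C4-C7 is 0.40 Å longer than the calculated value. The third bond of the ring goes from C3-O6 measuring 1.44 Å at the reactant end of the path to C3-O6 measuring 2.28 Å at the transition state.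

How far has each bond come? A convention to remember: bond orders are Wiberg bond orders in the IAO basis and charges are IAO charges, at B3LYP-D3(BJ)/def2-SVP. By that count C7-O6 has made 54% of its change in bond order at the transition state, C4-C7 has made 37% of its change in bond order and C3-O6 has made 76% of its change in bond order. Over the set, the three forming and breaking bonds have made 56% of their change in bond order on average. As to where the saddle point lies, the blind forecast that the transition state would be central holds: the saddle point is central.

Energies last, with their convention: unless something else is named, an energy here is an electronic energy at ωB97M-V/def2-TZVP on geometries from B3LYP-D3(BJ)/def2-SVP in the gas phase, and a barrier is counted from the minimum at the reactant end of the path. The end points are separated by a reaction energy of 15.8 kcal/mol in electronic energy between the minima at the two ends of the path at ωB97M-V/def2-TZVP//B3LYP-D3(BJ)/def2-SVP in the gas phase. At this level the step is more uphill than the nearly even balance that the forecaster expected. Two other functionals for the climb: I noted a barrier in electronic energy above the minimum at the reactant end of the path at B3LYP-D3(BJ)/def2-SVP in the gas phase that comes to 73.9 kcal/mol, and then a barrier in electronic energy above the minimum at the reactant end of the path at M06-2X/def2-TZVP//B3LYP-D3(BJ)/def2-SVP in the gas phase that comes to 80.2 kcal/mol. The reference value for these notes is a barrier in electronic energy above the minimum at the reactant end of the path at ωB97M-V/def2-TZVP//B3LYP-D3(BJ)/def2-SVP in the gas phase that comes to 77.6 kcal/mol. The blind forecast of 52.0 kcal/mol for the barrier in electronic energy above the minimum at the reactant end of the path at ωB97M-V/def2-TZVP//B3LYP-D3(BJ)/def2-SVP in the gas phase lies 25.6 kcal/mol under the calculated value.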